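The groups on and next to the reacting atoms can be read off the drawn reaction, `N#C[C:6]1=[CH:2][CH:9]=[CH:7]C1.CC[CH:1]=[S:5]>>CC[C@@H:1]1[C@H:7]2C[C@:6](C#N)([CH:2]=[CH:9]2)[S:5]1`. As drawn, from left to right, this step is a hetero-Diels-Alder reaction of a diene with a thiocarbonyl compound. The diene `N#C[C:6]1=[CH:2][CH:9]=[CH:7]C1` is a cyclopentadiene: its five-membered ring holds the double bonds C2-C6 and C7-C9, joined through the single bond C9-C2, and a methylene group links the two termini, C6 and C7. C6 carries a cyano group, and C7 carries a hydrogen. In the thiocarbonyl compound `CC[CH:1]=[S:5]`, C1 bears an ethyl group and a hydrogen and is doubly bonded to sulfur, S5. Two bonds form: C7-C1 and C6-S5. C1-S5 drops to a single bond, as do C2-C6 and C7-C9, and C9-C2 rises to a double bond. At the saddle point the reacting atoms form a ring of six atoms, and the arrangement is endo, with ethyl as the reference group. The product `CC[C@H:1]1[S:5][C@@:6]2(C#N)[CH:2]=[CH:9][C@@H:7]1C2` is bicyclic, with the methylene group bridging C6 and C7. C6 now bears sulfur and the cyano group, and C1 bears sulfur, C7, the ethyl group and a hydrogen. Barriers from the separated molecules, in electronic energy, in the gas phase, on geometries optimised at B3LYP-D3(BJ)/def2-SVP. This step's barrier is 8.3 kcal/mol at M06-2X/def2-TZVP and 8.7 kcal/mol at ωB97M-V/def2-TZVP: it moves by +0.4 kcal/mol. Computed alike, 148 steps of its class show a median move of +0.6 kcal/mol; eight of ten are found in the span from -0.5 kcal/mol to +1.2 kcal/mol: this step lies inside that span. A median move of +0.6 kcal/mol is less than the scatter around it: the allowance counts for more than the median; the ωB97M-V/def2-TZVP barrier of a next step computed alike is estimated from its M06-2X/def2-TZVP barrier by adding the class's median, and 1.1 kcal/mol is the allowance: no fewer than eight of ten counted steps lay within the allowance. Taken as it is, this step's barrier at M06-2X/def2-TZVP misses the one at ωB97M-V/def2-TZVP by 0.4 kcal/mol; the sum with the median is 8.9 kcal/mol, 0.2 kcal/mol the distance left: within the allowance. None of the 148 steps counted is this step.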